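Can you take me through this allylic azide step, atom by atom, and tell me what its numbers mean for a further step of the same class?

Start from the drawing, `CC(=O)OC[C:2]1=[CH:9]CCC[C@H:8]1[N:4]=[N+:5]=[N-:7]>>CC(=O)OC[C:2]1=[CH:8]CCC[C@@H:9]1[N:7]=[N+:5]=[N-:4]`: an azide group sits on C8, through N4, and the neighbouring ring carbon C2 carries a methylene group that holds an acetate ester.

As drawn, from left to right, this step is a [3,3]-sigmatropic shift of an allylic azide (Winstein rearrangement).

The two sides of this step are mirror images of one molecule, which a drawing without stereo marks does not show: the step is degenerate.

The reactant is a six-membered carbon ring with one double bond in it and three methylene groups in a row. In that molecule the double bond joins C2 to C9, and C9 bears one hydrogen. C8 also bears one hydrogen, and it is a stereocentre that stands between C2 and a ring methylene. The azide chain runs N4, N5, N7, with the formal positive charge on N5 and the formal negative charge on the terminal atom N7.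

The product carries the azide group on C9, through N7. On the product side N7-C9 is the new bond, and N4-C8 is gone. C8-C2 rises to a double bond, and C2-C9 drops to a single bond. C9 is the stereocentre of the product, and C8 is now an alkene carbon with one hydrogen. The azide chain of the product runs N7, N5, N4 from the ring, and the formal negative charge stands on the terminal atom N4.

Electronic energies in the gas phase are used throughout; reaction energies are differences between the reactant and the product, each at its lowest located minimum; only the level of the energy changes: the geometries are those of B3LYP-D3(BJ)/def2-SVP.

This step's reaction energy reads 0.3 kcal/mol at B3LYP-D3(BJ)/def2-SVP and -0.2 kcal/mol at ωB97M-V/def2-TZVP: the reaction energy shifts by -0.5 kcal/mol; so the reaction energy changes sign with the level.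

Over 108 counted steps of this class, the same change of level shifts the reaction energy by -1.6 kcal/mol in the median, by -2.5 kcal/mol to -0.5 kcal/mol in eight of ten; not among those counted, this step lies at the upper end of that span.

For a further step in this class, the class's rule gives its reaction energy at ωB97M-V/def2-TZVP as the one at B3LYP-D3(BJ)/def2-SVP less 1.6 kcal/mol, with a margin of 1.1 kcal/mol, as far as that span reaches from the median; the margin tells how well the one level can stand in for the other in this class, not how accurate either is.

On this step: 0.3 kcal/mol less 1.6 kcal/mol gives -1.3 kcal/mol; the value computed at ωB97M-V/def2-TZVP is -0.2 kcal/mol; the difference, 1.1 kcal/mol, is inside the margin.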